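`Cc1nn2c(cc1Cc1ccccc1)nn[c:2]2[NH:6][C:4](=[O:1])[c:3]1cccc[cH:5]1`

Next to the carbonyl carbon C4 of `Cc1nn2c(cc1Cc1ccccc1)nn[c:2]2[NH:6][C:4](=[O:1])[c:3]1cccc[cH:5]1`, case A, sits a phenyl ring joined through C3, with C5 as a ring carbon bonded to C3. The nitrogen N6 carries H6 and C2, and C2 belongs to a triazole ring fused to a pyridazine ring, whose outer edge holds a methyl group and a benzyl group. In `CC[c:14]1cccc[c:10]1[NH:13][C:9](=[O:12])[CH2:15][S:11]c1nc2cccnc2[nH]1`, case B, the carbonyl carbon C9 carries the methylene carbon C15, and C15 leads through the sulfur S11 to an imidazole ring fused to a pyridine ring. The nitrogen N13 carries H13 and C10, a carbon of a benzene ring, and the ring carbon C14 bonded to C10 holds an ethyl group. Each shows a turn about the bond from carbon to nitrogen in an N-aryl amide. The moving bonds C4-N6 and C9-N13 share their immediate company: each joins a carbonyl carbon to a nitrogen bearing one hydrogen and one aromatic ring carbon. Behind both geometries and energies stands OrbMol v2 (a neural network potential). The two part at the substituents: the carbonyl carbon bears an aromatic ring in case A and a methylene group in case B, and the ring on nitrogen is a fused triazole in case A and a benzene with an ethyl group beside C10 in case B.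

The torsions that follow are read around C4-N6, with O1 as the oxygen on C4. H6 and C2 of case A trade places: H6 is on the side of O1 in the starting form, C2 in the final form. Gas-phase electronic energy is meant, counted from the starting form. The rotation begins with a climb of 11.1 kcal/mol to the saddle point for case A. One starting conformer of each molecule was followed. The end minus the start of case A comes to 0.4 kcal/mol, and the two count as level. At the top of the barrier C4-N6 of case A comes to 1.46 Å; it is 1.38 Å in the starting form and 1.39 Å in the final form, and in the starting form the total of the bond angles around N6 of case A is 359°, at the top of the barrier about 330°, in the final form 355°. At the top of the barrier the torsion angle O1-C4-N6-H6 of case A comes to 54°; it is about 5° in the starting form and about 155° in the final form. The dihedral angle O1-C4-N6-C2 of case A reads -67° at the top of the barrier, against about -165° in the starting form and about 5° in the final form, and at the top of the barrier both groups on N6 of case A lean toward O1, one on each face of the carbonyl plane. C2-N6 of case A turns as well on the way, and the group joined through C4-C3 of case A turns as well. The tilt about C4-C3, counted from flat, of case A moves from about 35° through about 0° at the top of the barrier to about 25°. C4-C3 of case A reads 1.48 Å at the top of the barrier, against 1.50 Å in the starting form and 1.50 Å in the final form, and C4-O1 of case A is 1.21 Å in the starting form, 1.20 Å at the top of the barrier and 1.21 Å in the final form. The potential imitates ωB97M-V with def2-TZVPD.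

The second amide is read the same way, with O12 as the oxygen on C9. C10 and H13 of case B trade places: C10 is on the side of O12 in the starting form, H13 in the final form. Rotation in this amide meets a barrier of 17.0 kcal/mol for case B and carries a return barrier of case B of 14.7 kcal/mol. The end of case B lies 2.3 kcal/mol above the start. At the top of the barrier C9-N13 of case B comes to 1.43 Å; it is 1.36 Å in the starting form and 1.36 Å in the final form, and at the top of the barrier the angle sum at N13 of case B comes to about 345°; it is 360° in the starting form and 360° in the final form. At the top of the barrier the torsion O12-C9-N13-H13 of case B comes to 75°; it is about 180° in the starting form and about 5° in the final form. The dihedral angle O12-C9-N13-C10 of case B goes from about 0° in the starting form to -62° at the top of the barrier and to about -175° in the final form, and at the top of the barrier both groups on N13 of case B lean toward O12, one on each face of the carbonyl plane. C10-N13 of case B turns as well on the way, and the twist about C10-N13 (zero when flat) of case B goes from about 15° in the starting form to about 20° at the top of the barrier and to about 55° in the final form. Each molecule has one located transition state here, and others may exist. A turn about C9-C15 of case B comes with the motion, and the torsion angle N13-C9-C15-S11 of case B goes from about 5° in the starting form to 26° at the top of the barrier and to about 105° in the final form. C9-C15 of case B moves from 1.53 Å through 1.52 Å at the top of the barrier to 1.52 Å. From case A to case B the barrier goes up by 5.9 kcal/mol. In the drawings, C3 is a ring carbon and C15 a methylene carbon bearing sulfur, and the nitrogen substituents hold a fused triazole on one side and an ethyl-bearing benzene on the other. These are different molecules, so a gap in barrier need not come from the axis alone.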